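What can be known before any calculation? The drawings come first: `CO[C:5]([O:3][C@@H:4](c1ccccn1)[CH:2]=[CH2:8])=[CH2:1]>>CO[C:5](=[O:3])[CH2:1][CH2:8]/[CH:2]=[CH:4]/c1ccccn1` for the 2-pyridyl member and `CCC[C@@H:4]([CH:2]=[CH2:8])[O:3][C:5](OC)=[CH2:1]>>CCC/[CH:4]=[CH:2]/[CH2:8][CH2:1][C:5](OC)=[O:3]` for the propyl member. In both, C4 carries O3 and the vinyl carbon C2, and C5 carries O3, a methoxy group and the methylene end C1. The one thing changed is the group on C4: a 2-pyridyl ring in one member, a propyl chain in the other. In both, C1-C8 forms and O3-C4 breaks. C2-C8 and C1-C5 drop to single bonds, and C4-C2 and O3-C5 rise to double bonds. The varied group thus sits directly on an atom that gives up a bond. At the transition state of each member, the reacting atoms form a ring of six atoms, in a boat shape.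

What should such a group do to the barrier, judged from the structures alone? The forecaster reasoned that C4 would take on partial positive and allylic character as O3-C4 loosened. The forecaster argued that the pyridyl ring could conjugate with the new C2-C4 double bond and spread that charge. It thought a propyl chain could offer only weak help. The ring nitrogen was thought to blunt this slightly. The forecaster judged that the conjugation should outweigh that drawback. The forecaster expected the 2-pyridyl member to have the lower barrier. It guessed the size of the gap as well.

Energies are given in electronic energy at ωB97M-V/def2-TZVP//B3LYP-D3(BJ)/def2-SVP in the gas phase and a barrier is counted from the reactant at its lowest located minimum, unless something else is named. The blind forecast that the 2-pyridyl member would have the lower barrier holds: the barrier in electronic energy above the reactant at its lowest located minimum at ωB97M-V/def2-TZVP//B3LYP-D3(BJ)/def2-SVP in the gas phase for the 2-pyridyl member, 24.7 kcal/mol, is lower than that for the propyl member, 26.7 kcal/mol. For the size of the gap, the blind forecast of 2.5 kcal/mol for the gap by which the 2-pyridyl member would lie below the other, both barriers taken in electronic energy above the reactant at its lowest located minimum at ωB97M-V/def2-TZVP//B3LYP-D3(BJ)/def2-SVP in the gas phase, came out 0.5 kcal/mol too large, which counts as a hit. Between the two members, the barrier in electronic energy above the reactant at its lowest located minimum at ωB97M-V/def2-TZVP//B3LYP-D3(BJ)/def2-SVP in the gas phase of the propyl member lies 2.0 kcal/mol above that of the 2-pyridyl member.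

What has to be known next is what each transition state looks like. By bond order is meant the Wiberg bond order in the IAO basis, by charge the IAO charge, at B3LYP-D3(BJ)/def2-SVP. The bond to ask about now is O3-C4, on the carbon that carries the varied group, and it has to be set beside C1-C8. At the transition state of the 2-pyridyl member, C1-C8 is less advanced than O3-C4, and at the transition state of the propyl member, O3-C4 is further along than C1-C8. And where on the path do the two saddle points lie? The transition state is early in both members. The two members are about the same in the mean share of their change in bond order that the two forming and breaking bonds have made, the charge on C1, the charge on O3 and the charge on C8, all at the transition state.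

How evenly do the two bonds change? The synchronicity at the transition state of the propyl member, 0.59, is larger than that at the transition state of the 2-pyridyl member, 0.49. What charge sits on C4 itself? The charge on C4 at the transition state of the propyl member, 0.05 e, is more positive than that at the transition state of the 2-pyridyl member, 0.02 e.

Where does each step end? The reaction energy in electronic energy between the reactant and the product, each at its lowest located minimum at ωB97M-V/def2-TZVP//B3LYP-D3(BJ)/def2-SVP in the gas phase for the propyl member, -35.1 kcal/mol, is higher than that for the 2-pyridyl member, -38.5 kcal/mol.

One doubt remains: how far do the barriers hang on the method? The barrier in electronic energy above the reactant at its lowest located minimum at B3LYP-D3(BJ)/def2-SVP in the gas phase for the propyl member, 21.1 kcal/mol, is higher than that for the 2-pyridyl member, 17.4 kcal/mol.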